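How high is the barrier of the step `[F:4][C:8][F:9].CC(C)(c1ccc([N+](=O)[O-])cc1)[C:2]#[CH:3]>>CC(C)(c1ccc([N+](=O)[O-])cc1)[C:2]1=[CH:3][C@@:8]1([F:4])[F:9]`, and how far does that number differ from level to level?

Two bonds have to be made, C8-C3 and C8-C2, and none has to be broken as drawn. C3-C2 is drawn triple on the left and double on the right. C8 carries F4 and F9 on both sides, C3 carries a hydrogen, and C2 carries the carbon with two methyl groups and a benzene ring with a nitro group. On the right, C2, C3 and C8 make a ring of three atoms. As drawn, from left to right, this step is an addition of a singlet carbene to an alkyne (a cyclopropene forms).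

The saddle point and the minima on both sides were optimised at B3LYP-D3(BJ)/def2-SVP, and each other level is a single point on those structures. Two questions stay open. What does going to each other level do to the barrier? How high does the barrier then stand at each level, and what is the reaction energy there? Unless something else is named, an energy here is an electronic energy at B3LYP-D3(BJ)/def2-SVP in the gas phase, and a barrier is counted from the separated molecules.

The levels come one functional after another, opening with the two whose names begin as the geometry's own does. For the first of them, going from B3LYP-D3(BJ)/def2-SVP to B3LYP/6-31G(d)//B3LYP-D3(BJ)/def2-SVP, in electronic energy in the gas phase, raises the barrier, counted from the separated molecules, by 4.0 kcal/mol. For the second, going from B3LYP-D3(BJ)/def2-SVP to B3LYP-D3(BJ)/def2-TZVP//B3LYP-D3(BJ)/def2-SVP, in electronic energy in the gas phase, raises the barrier, counted from the separated molecules, by 3.5 kcal/mol. With the next functional name, going from B3LYP-D3(BJ)/def2-SVP to M06-2X/6-31G(d)//B3LYP-D3(BJ)/def2-SVP, in electronic energy in the gas phase, raises the barrier, counted from the separated molecules, by 2.6 kcal/mol. The last two levels share one basis set under two functional names. For the first of this pair, going from B3LYP-D3(BJ)/def2-SVP to ωB97M-V/def2-TZVP//B3LYP-D3(BJ)/def2-SVP, in electronic energy in the gas phase, raises the barrier, counted from the separated molecules, by 7.3 kcal/mol. For the second, going from B3LYP-D3(BJ)/def2-SVP to ωB97X-D/def2-TZVP//B3LYP-D3(BJ)/def2-SVP, in electronic energy in the gas phase, raises the barrier, counted from the separated molecules, by 6.8 kcal/mol.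

How high, then, does the saddle point stand at each level? Keeping the structures of the saddle point and of the minima on both sides as B3LYP-D3(BJ)/def2-SVP gave them, the barrier in electronic energy above the separated molecules in the gas phase is 4.1 kcal/mol at B3LYP-D3(BJ)/def2-SVP, 8.1 kcal/mol at B3LYP/6-31G(d), 7.6 kcal/mol at B3LYP-D3(BJ)/def2-TZVP, 6.7 kcal/mol at M06-2X/6-31G(d), 11.4 kcal/mol at ωB97M-V/def2-TZVP and 10.9 kcal/mol at ωB97X-D/def2-TZVP.

Now the reaction energies, between the two sides of the step, in the same order of levels. The geometry's own level opens with a -58.1 kcal/mol reaction energy in electronic energy between the separate, relaxed molecules of the two sides at B3LYP-D3(BJ)/def2-SVP in the gas phase. Next comes a -52.3 kcal/mol reaction energy in electronic energy between the separate, relaxed molecules of the two sides at B3LYP/6-31G(d)//B3LYP-D3(BJ)/def2-SVP in the gas phase. The calculation continues with a -49.5 kcal/mol reaction energy in electronic energy between the separate, relaxed molecules of the two sides at B3LYP-D3(BJ)/def2-TZVP//B3LYP-D3(BJ)/def2-SVP in the gas phase. The new functional name brings a -58.7 kcal/mol reaction energy in electronic energy between the separate, relaxed molecules of the two sides at M06-2X/6-31G(d)//B3LYP-D3(BJ)/def2-SVP in the gas phase. The final pair opens with a -50.5 kcal/mol reaction energy in electronic energy between the separate, relaxed molecules of the two sides at ωB97M-V/def2-TZVP//B3LYP-D3(BJ)/def2-SVP in the gas phase. Its second member gives a -52.6 kcal/mol reaction energy in electronic energy between the separate, relaxed molecules of the two sides at ωB97X-D/def2-TZVP//B3LYP-D3(BJ)/def2-SVP in the gas phase.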